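`C[N-:6][N+:7]#[C:1]C(F)(F)F.CC[C:9]#[C:4]C`

Five atoms make up the ring in which the bonds of this reaction change: C1, N7, N6, C9 and C4. The ethyl member, as drawn, is `C[N-:6][N+:7]#[C:1]C(F)(F)F.CC[C:9]#[C:4]C>>CC[c:9]1[n:6](C)[n:7][c:1](C(F)(F)F)[c:4]1C`. What has to be known at the outset is which atoms are joined at each end of that arrow. One partner, `C[N-:6][N+:7]#[C:1]C(F)(F)F`, is the same in all four members: N6 bears a methyl group and a formal negative charge, N7 bears a formal positive charge, and C1, triply bonded to N7, bears the trifluoromethyl group. In the other partner, C4 and C9 share a triple bond, and C4 bears a methyl group. Two bonds form, C1-C4 and N6-C9, and the five atoms close into the ring of the product, `CC[c:9]1[c:4](C)[c:1](C(F)(F)F)[n:7][n:6]1C`. The three remaining edges of the ring, N7-N6, C1-N7 and C4-C9, exist already in the partners. C1-N7 and C4-C9 are drawn as triple bonds there and as ring bonds in the product.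

What differs from member to member? The group on C9, and nothing else. That group stands directly on a reacting atom, at the end of the new bond from N6. The ethyl partner is `C[C:4]#[C:9]CC`, the hydroxymethyl partner `C[C:4]#[C:9]CO`, the methylthio partner `C[C:4]#[C:9]SC` and the methoxymethyl partner `C[C:4]#[C:9]COC`. The atom attached to C9 sorts them. In the ethyl, hydroxymethyl and methoxymethyl members it is a methylene carbon, and in the methylthio member it is sulfur. Among the three with a methylene carbon, the next atom out sorts them again: a methyl carbon in the ethyl member, and oxygen in the hydroxymethyl and methoxymethyl members. Those two oxygens differ in turn, one bearing a hydrogen and the other a methyl group.

Two questions stay open. Does a change at this one position move the height of the climb? And which other quantity, if any, changes along with that height? The drawings leave both unanswered, and a height means nothing until its footing is stated. Barriers are counted from the complex of the two partners; unless something else is named they are given in electronic energy, in the gas phase, at ωB97M-V/def2-TZVP//B3LYP-D3(BJ)/def2-SVP.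

How high, then, is the climb for each member? The calculation ranks them, in rising order of the barrier in electronic energy above the complex of the two partners at ωB97M-V/def2-TZVP//B3LYP-D3(BJ)/def2-SVP in the gas phase: the hydroxymethyl member, 12.2 kcal/mol; the ethyl member, 14.2 kcal/mol, and the methoxymethyl member, 14.4 kcal/mol, and the methylthio member, 15.2 kcal/mol, about the same. The four members span a range of 3.0 kcal/mol between the lowest and the highest value of the barrier in electronic energy above the complex of the two partners at ωB97M-V/def2-TZVP//B3LYP-D3(BJ)/def2-SVP in the gas phase in the series.

Now each candidate quantity in turn, one at a time. What of the energy between the two ends of the path? In rising order of the reaction energy in electronic energy between the minima at the two ends of the path at ωB97M-V/def2-TZVP//B3LYP-D3(BJ)/def2-SVP in the gas phase: the ethyl member, -111.8 kcal/mol, and the hydroxymethyl member, -111.8 kcal/mol, and the methoxymethyl member, -111.7 kcal/mol, and the methylthio member, -111.2 kcal/mol, about the same.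

Next comes geometry. How close have the two carbons of the first new bond to be asked about, C1 and C4, come at the saddle point? The optimised structures have C1-C4 measuring 2.34 Å at the transition state of the ethyl member and C1-C4 measuring 2.33 Å at the transition state of the hydroxymethyl member. The remaining two members have C1-C4 measuring 2.32 Å at the transition state of the methylthio member and C1-C4 measuring 2.37 Å at the transition state of the methoxymethyl member.

A distance is still only a distance, and a sceptic wants the bonding counted as well. Bond orders are Wiberg bond orders in the IAO basis, at B3LYP-D3(BJ)/def2-SVP. Where on the path does the saddle point lie? The transition state is early in all four members.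

Does one of the two new bonds run ahead of the other? C1-C4 has made 17% of its change in bond order at the transition state of the ethyl member, and N6-C9 has made 13% of its change in bond order. In the calculation, at the transition state of the ethyl member, C1-C4 and N6-C9 are about equally far along. The oxygen-bearing group of the hydroxymethyl member needs the same question put to it. The two forming bonds have made 15% of their change in bond order on average at the transition state of the hydroxymethyl member, and at the transition state of the hydroxymethyl member, C1-C4 and N6-C9 are about equally far along.

What happens with sulfur attached to C9? C1-C4 has made 17% of its change in bond order at the transition state of the methylthio member, and N6-C9 has made 13% of its change in bond order. Computed for this member, C1-C4 and N6-C9 are about equally far along at the transition state of the methylthio member. The methoxymethyl member remains to be checked. C1-C4 has made 16% of its change in bond order at the transition state of the methoxymethyl member, and N6-C9 has made 14% of its change in bond order. For this partner too, at the transition state of the methoxymethyl member, C1-C4 and N6-C9 are about equally far along.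

One more quantity is left to ask about: how evenly do the two new bonds change in each member? The saddle points carry a synchronicity of 0.89 at the transition state of the ethyl member and a synchronicity of 0.88 at the transition state of the hydroxymethyl member. Beside these stand a synchronicity of 0.87 at the transition state of the methylthio member and a synchronicity of 0.91 at the transition state of the methoxymethyl member.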